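`C=[C:9]([O:7]C)/[C:5](O)=[CH:1]\N`

A: Start with the ring of atoms in which the bonds change: C1, C5, C9 and O7, four atoms closed at the saddle point. The reactant is `C=[C:9]([O:7]C)/[C:5](O)=[CH:1]\N`. The methoxy oxygen O7 sits on C9, C9 is joined to C5, and C5 is double-bonded to C1, the carbon that carries the amino group.

B: And the product?

A: `C=[C:9]=[C:5](O)[C@H:1](N)[O:7]C`. C9-O7 breaks and C1-O7 forms, so the methoxy group ends up on C1. C5-C1 drops to a single bond. C5-C9 rises to a double bond.

B: C9 already holds a double bond to the terminal methylene carbon. So in the product C9 carries two double bonds, and C1 becomes a centre with four different neighbours.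

A: Yes, as drawn. The hydroxy group stays on C5 and the amino group stays on C1 throughout.

B: Where do the geometries come from?

A: The saddle point and the minima on both sides were optimised at B3LYP-D3(BJ)/def2-SVP, in the gas phase. Every other level is a single point on those structures.

B: Then my questions. How high is the barrier for this methoxy shift? What does the dispersion term do to it? And what does each of the other levels make of the same saddle point?

A: The convention comes before any energy: what follows is electronic energy at B3LYP-D3(BJ)/def2-SVP in the gas phase wherever nothing else is named, with each barrier counted from the minimum at the reactant end of the path.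

B: Begin with the dispersion term.

A: Comparing the runs with and without the correction, at B3LYP-D3(BJ)/def2-SVP, in electronic energy, the D3(BJ) dispersion term moves the barrier, counted from the minimum at the reactant end of the path, by 0.4 kcal/mol, which counts as about the same.

B: What do the two remaining levels do?

A: For the methoxy shift, set against B3LYP-D3(BJ)/def2-SVP, M06-2X/def2-TZVP//B3LYP-D3(BJ)/def2-SVP raises the barrier, counted from the minimum at the reactant end of the path, by 6.5 kcal/mol, both in electronic energy in the gas phase.

B: And the remaining one?

A: There, set against B3LYP-D3(BJ)/def2-SVP, ωB97M-V/def2-TZVP//B3LYP-D3(BJ)/def2-SVP raises the barrier, counted from the minimum at the reactant end of the path, by 2.1 kcal/mol, both in electronic energy in the gas phase.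

B: Those are shifts. I want the barriers themselves, in the same order.

A: For the passage through the ring of C1, C5, C9 and O7, the barrier in electronic energy above the minimum at the reactant end of the path in the gas phase, always with the saddle point and the minima on both sides as optimised at B3LYP-D3(BJ)/def2-SVP, comes to 73.4 kcal/mol at B3LYP-D3(BJ)/def2-SVP, 73.8 kcal/mol at B3LYP/def2-SVP, 79.9 kcal/mol at M06-2X/def2-TZVP and 75.5 kcal/mol at ωB97M-V/def2-TZVP.

B: What about the two ends of the path? How does the product minimum stand against the reactant minimum at the geometry's own level?

A: The calculation finds a reaction energy of 24.5 kcal/mol in electronic energy between the minima at the two ends of the path at B3LYP-D3(BJ)/def2-SVP in the gas phase.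

B: With the dispersion term left out?

A: That single point yields a reaction energy of 24.5 kcal/mol in electronic energy between the minima at the two ends of the path at B3LYP/def2-SVP//B3LYP-D3(BJ)/def2-SVP in the gas phase.

B: Then the other two levels.

A: Next comes a reaction energy of 21.8 kcal/mol in electronic energy between the minima at the two ends of the path at M06-2X/def2-TZVP//B3LYP-D3(BJ)/def2-SVP in the gas phase.

B: And to close?

A: The remaining single point has a reaction energy of 21.1 kcal/mol in electronic energy between the minima at the two ends of the path at ωB97M-V/def2-TZVP//B3LYP-D3(BJ)/def2-SVP in the gas phase.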